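The forecaster could see the structures and the bonds that change, and could see no number from the calculation. The drawing runs `C[C@H:6]1[CH:4]=[C:3](c2cccc(Cl)c2)[CH2:7][S:5]1(=O)=O>>C/[CH:6]=[CH:4]/[C:3](c1cccc(Cl)c1)=[CH2:7].O=[S:5]=O`. The ring holds five atoms: S5, C6, C4, C3 and C7. S5 carries two oxygens, C6 carries a methyl group, and C3 carries a meta-chlorophenyl group. C7 is a plain methylene, and the ring double bond joins C4 and C3. Both carbon-sulfur bonds break, C6-S5 and C7-S5, and sulfur leaves with its two oxygens as sulfur dioxide. On the way C6-C4 rises to a double bond, C3-C7 rises to a double bond, and C4-C3 drops to a single bond. The four carbons left behind make up the diene. As drawn, from left to right, this step is a cheletropic loss of sulfur dioxide from a 3-sulfolene to a diene.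

The forecaster reasoned that both carbon-sulfur bonds would be stretched at the saddle point and still unsevered. The forecaster argued that the methyl group on C6 would stabilise the developing allylic character there better than the unsubstituted methylene at C7 could. It concluded that C6-S5 should stand noticeably longer at the saddle than C7-S5. The forecaster judged that such stretches would put the saddle neither very early nor very late, in the centre of the path. The forecaster thought that the conjugating aryl group and the methyl group should trim the barrier of the bare parent ring.

Now to the optimised structures. The ring in the calculation starts with C6-S5 measuring 1.85 Å at the reactant end of the path and C7-S5 measuring 1.83 Å. Moving on to the saddle point, the calculation has C6-S5 measuring 2.45 Å at the transition state. The forecast of 2.45 Å for C6-S5 was exactly right, which counts as a hit. The partner bond at sulfur shows C7-S5 measuring 2.14 Å, and the forecast of 2.28 Å for C7-S5 was 0.14 Å too long, which counts as a hit. Side by side, C7-S5 at the transition state, 2.14 Å, is shorter than C6-S5, 2.45 Å.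

How far have the bonds come at that point? By bond order is meant the Wiberg bond order in the IAO basis, by charge the IAO charge, at B3LYP-D3(BJ)/def2-SVP. Around sulfur the saddle point carries a bond order of 0.27 for C6-S5 at the transition state and a bond order of 0.45 for C7-S5. The carbon chain has a bond order of 1.41 for C6-C4, a bond order of 1.27 for C3-C7 and a bond order of 1.44 for C4-C3. Counted between the two ends of the path, C6-S5 stands at 63% of its change in bond order, and C7-S5 stands at 43% of its change in bond order. On average the two breaking bonds stand at 53% of their change in bond order, and the calculation adds a synchronicity of 0.81 at the transition state. The blind forecast that the transition state would be central holds: this is a central transition state. The path runs in one stage.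

The charges at the saddle point can be set beside those of the reactant, atom by atom. S5 carries a charge of 1.90 e on S5 at the reactant end of the path and then a charge of 1.52 e on S5 at the transition state. C6 has a charge of -0.28 e on C6 at the reactant end of the path and then a charge of -0.13 e on C6 at the transition state. C7 has a charge of -0.45 e on C7 at the reactant end of the path and then a charge of -0.36 e on C7 at the transition state.

That leaves the energy of the step. What follows is free energy (harmonic, 1 M) at ωB97M-V/def2-TZVP on geometries from B3LYP-D3(BJ)/def2-SVP in the gas phase wherever nothing else is named, with each barrier counted from the reactant at its lowest located minimum. The balance between the two sides is a reaction energy of 3.1 kcal/mol in free energy (harmonic, 1 M) between the separate, relaxed molecules of the two sides at ωB97M-V/def2-TZVP//B3LYP-D3(BJ)/def2-SVP in the gas phase. Does a surrounding medium change the climb? Going from the gas phase to the SMD (solvation model based on density) continuum model of toluene at B3LYP-D3(BJ)/def2-SVP, in electronic energy, moves the barrier, counted from the reactant at its lowest located minimum, by 0.3 kcal/mol, which counts as about the same. Going from the gas phase to the SMD (solvation model based on density) continuum model of acetonitrile at B3LYP-D3(BJ)/def2-SVP, in electronic energy, moves the barrier, counted from the reactant at its lowest located minimum, by 0.7 kcal/mol, which counts as about the same. Now the height of the barrier itself. The barrier in free energy (harmonic, 1 M) above the reactant at its lowest located minimum in the gas phase, always with the saddle point and the minima on both sides as optimised at B3LYP-D3(BJ)/def2-SVP, comes to 16.7 kcal/mol at B3LYP-D3(BJ)/def2-SVP, 23.7 kcal/mol at PBE0-D3(BJ)/def2-SVP, 27.5 kcal/mol at PBE0-D3(BJ)/def2-TZVP, 24.8 kcal/mol at ωB97X-D/6-311+G(d,p) and 29.5 kcal/mol at ωB97M-V/def2-TZVP. The blind forecast of 31.0 kcal/mol for the barrier in free energy (harmonic, 1 M) above the reactant at its lowest located minimum at ωB97M-V/def2-TZVP//B3LYP-D3(BJ)/def2-SVP in the gas phase was 1.5 kcal/mol too high, which counts as a hit.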